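`O=[C:5]=[CH:1]Cl.C1COC(C[CH:6]=[O:7])O1`

Two bonds form here, C1-C6 and C5-O7, as `O=[C:5]=[CH:1]Cl` meets `[O:7]=[CH:6]CC1OCCO1`. In the drawn reactants C1 and C5 share a double bond, and C6 and O7 share another. C1-C5 drops to a single bond, and C6-O7 drops to a single bond. The product `O=C1O[C@@H](CC2OCCO2)[C@@H]1Cl` is drawn with a four-membered ring that holds one oxygen.

Somewhere between these structures lies a saddle point, and its height is what people call the barrier. A sceptic wants two things settled before accepting any such figure. Which kind of energy is meant? From which starting point is it counted? One saddle point can carry several correct numbers, and each means something only once those questions are answered.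

A convention comes first: energies are given in electronic energy at ωB97M-V/def2-TZVP//B3LYP-D3(BJ)/def2-SVP in the gas phase, unless something else is named, and a barrier is counted from the separated molecules. For this step the calculation finds a barrier in electronic energy above the separated molecules at ωB97M-V/def2-TZVP//B3LYP-D3(BJ)/def2-SVP in the gas phase that comes to 15.3 kcal/mol.

That figure treats the atoms as motionless, so what does vibration add? Zero-point energy is the vibrational energy that a molecule keeps even in its lowest vibrational state. Once it is included, the step shows a barrier in electronic energy with zero-point energy above the separated molecules at ωB97M-V/def2-TZVP//B3LYP-D3(BJ)/def2-SVP in the gas phase that comes to 17.1 kcal/mol. Put as a shift, going from electronic energy to electronic energy with zero-point energy at B3LYP-D3(BJ)/def2-SVP in the gas phase raises the barrier, counted from the separated molecules, by 1.8 kcal/mol.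

What has to be known next is the thermal side of the count. Next comes a barrier in enthalpy above the separated molecules at ωB97M-V/def2-TZVP//B3LYP-D3(BJ)/def2-SVP in the gas phase that comes to 16.4 kcal/mol.

Then there is the quantity that many readers take the word barrier to mean. The calculation arrives at a barrier in free energy (harmonic, 1 atm) above the separated molecules at ωB97M-V/def2-TZVP//B3LYP-D3(BJ)/def2-SVP in the gas phase that comes to 29.7 kcal/mol. As a shift, going from electronic energy to free energy (harmonic, 1 atm) at B3LYP-D3(BJ)/def2-SVP in the gas phase raises the barrier, counted from the separated molecules, by 14.4 kcal/mol.

Is that the end of the choices? The low modes can be handled in another way, and that treatment yields a barrier in free energy (low modes after Grimme, 1 atm) above the separated molecules at ωB97M-V/def2-TZVP//B3LYP-D3(BJ)/def2-SVP in the gas phase that comes to 30.6 kcal/mol. The standard state is a choice as well. Changing it gives a barrier in free energy (harmonic, 1 M) above the separated molecules at ωB97M-V/def2-TZVP//B3LYP-D3(BJ)/def2-SVP in the gas phase that comes to 27.8 kcal/mol. The same change on the other treatment gives a barrier in free energy (low modes after Grimme, 1 M) above the separated molecules at ωB97M-V/def2-TZVP//B3LYP-D3(BJ)/def2-SVP in the gas phase that comes to 28.7 kcal/mol.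

All of this stood on one zero, and the second question is still open. The two partners can also meet in a complex, which is a starting point of its own. Counted from there, the step has a barrier in electronic energy above the complex of the two partners at ωB97M-V/def2-TZVP//B3LYP-D3(BJ)/def2-SVP in the gas phase that comes to 21.9 kcal/mol. Beside it stands a barrier in free energy (harmonic, 1 atm) above the complex of the two partners at ωB97M-V/def2-TZVP//B3LYP-D3(BJ)/def2-SVP in the gas phase that comes to 25.1 kcal/mol.

How far apart do the two zeros lie in the calculation behind the geometries? Counted from the complex of the two partners the barrier in electronic energy at B3LYP-D3(BJ)/def2-SVP in the gas phase is 9.6 kcal/mol higher than counted from the separated molecules. Keep basis-set superposition in mind: with a double-zeta basis, partners that sit close use each other's basis functions, so the complex and the saddle point both come out a few kcal/mol too low relative to the separated molecules.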